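`Fc1c(F)c(F)c([C@@:1]23[CH:5]=[CH:2][C@@H:4]([CH:7]=[CH:8]2)[CH2:10][CH2:6]3)c(F)c1F`

Take the drawing first, and put your finger on the two bridgeheads. C1 carries a pentafluorophenyl ring and has no hydrogen; its other three neighbours are C5, C8 and C6. C4, at the opposite end of the bicycle, carries a single hydrogen, and its three carbon neighbours are C2, C7 and C10. Three bridges join the bridgeheads: the pair C5 and C2, joined by a double bond; the pair C8 and C7, joined by a double bond; and the saturated pair C6 and C10. Each of those last two carbons is a methylene group, and each of C5, C2, C7 and C8 bears one hydrogen.

Here is the step as drawn, with those labels on the atoms: `Fc1c(F)c(F)c([C@@:1]23[CH:5]=[CH:2][C@@H:4]([CH:7]=[CH:8]2)[CH2:10][CH2:6]3)c(F)c1F>>Fc1c(F)c(F)c(-[c:1]2[cH:5][cH:2][cH:4][cH:7][cH:8]2)c(F)c1F.[CH2:10]=[CH2:6]`.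

As drawn, from left to right, this step is a retro-Diels-Alder loss of an alkene from a bicyclooctadiene to an arene.

What has to happen, then? Compare the two sides and you can read it off. C1-C6 and C4-C10 break, so the saturated pair leaves the bicycle. C10-C6 rises to a double bond, and the departing pair is ethylene. The remaining carbons, C1, C5, C2, C4, C7 and C8, stay in one ring, and that ring is the new arene, with the pentafluorophenyl ring still attached at C1. Inside it, C1-C5, C1-C8, C2-C4 and C4-C7 gain double-bond character, while C5-C2 and C7-C8 go the other way.

What can you reason out from this alone? Here is what a forecaster made of these structures before any number existed. The forecaster reasoned that the step should run as a single event through one transition state, with no intermediate. It expected one stage along the path. To the forecaster, the two breaking bonds would not be equivalent. The forecaster argued that a bond to the more substituted bridgehead C1 should be weaker. It reasoned that partial radical or positive character at C1 could spread into the attached aryl ring. It concluded that C1-C6 should lengthen ahead of C4-C10. The forecaster expected both bonds to be breaking at the transition state. The forecaster judged that this transition state should be central, with both bonds stretched and still partly bonded. For the barrier, the forecaster reasoned that the drive toward the arene should lower it.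

Now let us walk the path. For everything from here on, energies are given in electronic energy at B3LYP-D3(BJ)/def2-SVP in the gas phase, unless something else is named, and a barrier is counted from the minimum at the reactant end of the path. The bond orders are of Wiberg's kind, in the IAO basis and the charges are IAO charges.

Keep your eye on the two bonds that break, C1-C6 and C4-C10. Where do they stand near the bottom of the climb? At 5% of the stretch of the path in which the bonds change the electronic energy at B3LYP-D3(BJ)/def2-SVP in the gas phase is 7.7 kcal/mol above the minimum at the reactant end of the path, with C1-C6 at 1.82 Å (bond order 0.83), C4-C10 at 1.64 Å (0.91).

Now go to the top. Where on the stretch does the saddle lie? The transition state comes at 44% of the stretch of the path in which the bonds change. Concerning the position of the saddle, the blind forecast that the transition state would be central holds: judged by how far the bond changes have come, the transition state is central.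

How high is that top? The calculation finds a barrier in electronic energy above the minimum at the reactant end of the path at B3LYP-D3(BJ)/def2-SVP in the gas phase that comes to 24.9 kcal/mol. Beside it stands a barrier in electronic energy above the minimum at the reactant end of the path at ωB97M-V/def2-TZVP//B3LYP-D3(BJ)/def2-SVP in the gas phase that comes to 32.2 kcal/mol. The blind forecast of 31.0 kcal/mol for the barrier in electronic energy above the minimum at the reactant end of the path at B3LYP-D3(BJ)/def2-SVP in the gas phase came out 6.1 kcal/mol too high.

Do the two bonds change together or one after the other? Take each bond in turn. C1-C6 reaches half of its change at 42% of the stretch of the path in which the bonds change, and C4-C10 reaches half of its change at 47% of that stretch. As for the sequence, the blind forecast that C1-C6 would change before C4-C10 along the path stays open: the calculation does not settle it. And how many stages does the path have? The forecast that the path would run in one stage holds: along the path the bonds change in one stage.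

Now cross to the far side of the top and look at C1-C6 and C4-C10 once more, near the close of the stretch. At 98% of the stretch of the path in which the bonds change the electronic energy at B3LYP-D3(BJ)/def2-SVP in the gas phase is 2.6 kcal/mol above the minimum at the reactant end of the path, with C1-C6 at 2.64 Å (bond order 0.05), C4-C10 at 2.57 Å (0.06). The point at 98% of that stretch is not the path's end: its energy stands 15.5 kcal/mol above the minimum at the product end of the path. The step as a whole has a reaction energy of -12.9 kcal/mol in electronic energy between the minima at the two ends of the path at B3LYP-D3(BJ)/def2-SVP in the gas phase.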